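`[CH3:8][OH:3].CCCC[C:7](C)=[O:4]>>[CH2:8]=[O:3].CCCC[C@H:7](C)[OH:4]`

`[CH3:8][OH:3].CC(C)OC[C:7](C)=[O:4]>>[CH2:8]=[O:3].CC(C)OC[C@H:7](C)[OH:4]`

Read from left to right, both reactions drawn here are of one class: each is an uncatalysed transfer of two hydrogens from an alcohol to a carbonyl group.

The propyl member and the isopropoxy member share one alcohol, methanol, and one reacting unit in its partner: a ketone whose carbonyl group joins C7 to O4, with a methyl group on C7 and a methylene carbon as the other carbon neighbour of C7. In both reactions, H8 moves from the carbon C8 of methanol to C7, and H3 moves from O3 to O4. Thus H8-C8 and O3-H3 break, while H8-C7 and H3-O4 form. C8-O3 rises to a double bond, and C7-O4 drops to a single bond. The one changed group stands on the methylene carbon next to C7, and it touches neither C7 nor any other atom that gains or loses a bond. In the propyl member, that carbon bears a propyl group, which completes an unbranched chain of six carbons in the ketone. In the isopropoxy member, it bears an isopropoxy group, attached through the ether oxygen. Each reaction yields formaldehyde from C8 and O3. The second product is a secondary alcohol in which C7 bears the former H8 and O4 bears the former H3; the propyl or isopropoxy group remains in place on the methylene carbon.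

The level B3LYP-D3(BJ)/def2-SVP and the gas phase apply to every barrier here; a gap is called only where it is larger than 1.0 kcal/mol; both kinds of energy are computed on one set of geometries, optimised at B3LYP-D3(BJ)/def2-SVP, with the harmonic frequencies from there; for either member a barrier is the height above the separated molecules; 298.15 K and 1 atm, ideal gas, are the conditions of the free energies; at the saddle point the two molecules move as one: of two molecules' translation and rotation only one molecule's is left, and the free energy counts that loss where the electronic energy does not.

In electronic energy one finds a barrier of 24.4 kcal/mol for the propyl member and of 22.0 kcal/mol for the isopropoxy member; the gap is 2.4 kcal/mol, and the lower barrier is the isopropoxy member's.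

The barriers in free energy are 33.8 kcal/mol for the propyl member and 31.9 kcal/mol for the isopropoxy member: the two lie 1.9 kcal/mol apart, and the isopropoxy member has the lower barrier.

With the change of the kind of energy the propyl member's barrier moves by +9.4 kcal/mol and the isopropoxy member's by +9.9 kcal/mol: the gap (the isopropoxy member's barrier less the propyl member's) goes from -2.4 kcal/mol to -1.9 kcal/mol and so moves by 0.5 kcal/mol.

Over 251 counted pairs, made of 227 reactions of this class, barriers move by 9.8 kcal/mol in the median, gaps by 0.5 kcal/mol, each taken without its sign; in eight of ten pairs the gap moves by 0.9 kcal/mol at most; where the gap is called in electronic energy, in 135 pairs, the order holds in free energy in 109, turns in none and is too close to call in 26; this pair is among those counted.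

When a further pair of the class is taken up, take the gap in electronic energy as the estimate of the gap in free energy, usually to within 0.9 kcal/mol; the barriers themselves move at least twice as far: 9.8 kcal/mol in the median against 0.5 kcal/mol; none of these numbers says how accurate the harmonic treatment is.

The gap of this pair moves by 0.5 kcal/mol, which lies within the 0.9 kcal/mol that covers eight cases of ten; the isopropoxy member has the lower barrier in electronic energy and in free energy alike: the order holds.

How often such an estimate holds was counted on some computed cases of the class; for further cases it may hold less often.

The electronic barriers are better taken from ωB97M-V/def2-TZVP, which on the same geometries gives 33.2 kcal/mol for the propyl member and 31.2 kcal/mol for the isopropoxy member.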